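Start with the groups on the drawing: fluorine on one alkene carbon of the ring, chlorine on the other, and two carbonyl groups on neighbouring ring carbons. The step as drawn: `F[C:1]1=[C:5](Cl)[C:7](=[O:3])[C:2](=[O:10])[O:9]1>>[O+:10]#[C-:2].F[C:1](=[O:9])[C:5](Cl)=[C:7]=[O:3]`. As drawn, from left to right, this step is a loss of carbon monoxide from a furan-2,3-dione to an alpha-oxoketene.

The reactant is a five-membered ring of four carbons and one oxygen, with no hydrogen anywhere on it. Going round from the ring oxygen: O9 is bonded to C1 and to C2. C1 bears the fluorine and is double-bonded to C5. C5 bears the chlorine and is single-bonded to C7. C7 is the ketone carbon, carrying O3, and is single-bonded to C2. C2 is the lactone carbon, carrying O10. C2 therefore has three neighbours: the ring oxygen O9, the ketone carbon C7 and its own carbonyl oxygen O10.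

Two bonds break: O9-C2 and C2-C7. These are the two ring bonds at C2, and with both gone the ring is open and C2 and O10 stand apart as carbon monoxide, where C2-O10 rises to a triple bond. O9 stays on C1, and O9-C1 rises to a double bond, which leaves C1 bearing fluorine and a carbonyl oxygen, an acid fluoride carbon. C5-C1 drops to a single bond. C7-C5 rises to a double bond, and C5 keeps its chlorine. O3 stays on C7, drawn with a double bond on both sides of the arrow, and C7 now bears double bonds to two neighbours, C5 and O3.

B3LYP-D3(BJ)/def2-SVP for energies, geometries and harmonic frequencies alike, an ideal gas at 298.15 K and 1 atm; in this class one molecule passes through the saddle point, and barriers count from the reactant at its lowest located minimum. From electronic to Gibbs free energy a barrier adds three changes: zero-point energy, thermal enthalpy, and entropy times minus the temperature. This reaction's barrier: 17.0 kcal/mol in electronic energy, 13.3 kcal/mol in free energy; the correction is -3.7 kcal/mol. The entropy term alone comes to -1.8 kcal/mol: a single molecule keeps its translation and nearly all its rotation on the way to the saddle point. Over 313 counted reactions of the class: a median of -4.0 kcal/mol, -4.5 kcal/mol to -3.2 kcal/mol for four in five; here it lies inside that range. What to try on a further reaction of the class: take off 4.0 kcal/mol, allow a margin of 0.8 kcal/mol; at least four cases in five stayed inside that. What the median correction gives here, 13.0 kcal/mol, misses the computed 13.3 kcal/mol by 0.3 kcal/mol: inside the margin.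

How often such an estimate holds was counted on some computed cases of the class; for further cases it may hold less often.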